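Start with the drawing: `C[Se@:8](=[O:3])[C@@:5](C)(Cc1c(F)c(F)c(F)c(F)c1F)[CH3:10]`. What sits on selenium? A methyl group, the doubly bonded oxygen O3, and the carbon C5. Besides selenium, C5 carries three carbon groups: two methyl groups, one of them labelled C10 here, and a methylene group attached to a ring with five fluorines. The same molecule in its other labelling, `C[Se@:8](=[O:3])[C:5](C)(C)[CH2:2]c1c(F)c(F)c(F)c(F)c1F`, calls that methylene carbon C2. You can count the hydrogens on the neighbours of C5: six on the two methyl groups, two on C2.

Which bonds change? Two routes start from this one molecule. The methyl hydrogen path runs `C[Se@:8](=[O:3])[C@@:5](C)(Cc1c(F)c(F)c(F)c(F)c1F)[CH3:10]>>C[Se:8][OH:3].C[C:5](Cc1c(F)c(F)c(F)c(F)c1F)=[CH2:10]`. The methylene hydrogen path runs `C[Se@:8](=[O:3])[C:5](C)(C)[CH2:2]c1c(F)c(F)c(F)c(F)c1F>>C[Se:8][OH:3].C[C:5](C)=[CH:2]c1c(F)c(F)c(F)c(F)c1F`. On the methyl hydrogen path H10-O3 forms, H10-C10 breaks, C5-Se8 breaks, O3-Se8 drops to a single bond and C10-C5 rises to a double bond. On the methylene hydrogen path H2-O3 forms, H2-C2 breaks, C5-Se8 breaks, O3-Se8 drops to a single bond and C2-C5 rises to a double bond. Both routes leave the same selenium product, `C[Se]O`. The alkenes differ: `C=C(C)Cc1c(F)c(F)c(F)c(F)c1F` has a terminal double bond, and `CC(C)=Cc1c(F)c(F)c(F)c(F)c1F` has its double bond right next to the ring.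

What would you expect from these structures alone? The forecaster reasoned that the hydrogen would move to oxygen as a proton. It reasoned that the carbon left behind would carry partial negative charge. Carbon C10 was thought to have nothing to help it. The forecaster argued that the ring with five fluorines would stabilise the charge at C2, and that the hydrogens on C2 would be far more acidic. The new double bond next to the ring should also help. A cost would come from eclipsing the methyl groups on C5. The forecaster judged that the acidity advantage would outweigh this cost. The forecaster expected that the methylene hydrogen path would have the lower barrier by a definite gap.

The level is ωB97M-V/def2-TZVP//B3LYP-D3(BJ)/def2-SVP in the gas phase, the energies are given in electronic energy and a barrier is counted from the reactant at its lowest located minimum, unless something else is named. As for the ordering of the two paths, the blind forecast that the methylene hydrogen path would have the lower barrier holds: the barrier in electronic energy above the reactant at its lowest located minimum at ωB97M-V/def2-TZVP//B3LYP-D3(BJ)/def2-SVP in the gas phase on the methylene hydrogen path, 24.1 kcal/mol, is lower than that on the methyl hydrogen path, 25.6 kcal/mol. The blind forecast of 2.5 kcal/mol for the gap by which the methylene hydrogen path would lie below the other, both barriers taken in electronic energy above the reactant at its lowest located minimum at ωB97M-V/def2-TZVP//B3LYP-D3(BJ)/def2-SVP in the gas phase, came out 1.0 kcal/mol too large, which counts as a hit.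

Now you can follow each route to its saddle point. By bond order is meant the Wiberg bond order in the IAO basis, at B3LYP-D3(BJ)/def2-SVP. Take the methyl hydrogen path. The calculation finds lengths of 1.33 Å for H10-O3 and 1.29 Å for H10-C10 and 2.57 Å for C5-Se8 at the transition state of the methyl hydrogen path. How far has each bond come? H10-O3 stands at 43% of its change in bond order, and H10-C10 stands at 45% of its change in bond order. C5-Se8 stands at 50% of its change in bond order. At the transition state of the methyl hydrogen path, H10-C10 and H10-O3 are about equally far along, and C5-Se8 and H10-C10 are about equally far along at the transition state of the methyl hydrogen path.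

Turn to the methylene hydrogen path. The optimised structure has lengths of 1.31 Å for H2-O3 and 1.31 Å for H2-C2 and 2.50 Å for C5-Se8 at the transition state of the methylene hydrogen path. H2-O3 stands at 46% of its change in bond order, and H2-C2 stands at 47% of its change in bond order. C5-Se8 stands at 42% of its change in bond order. At the transition state of the methylene hydrogen path, H2-C2 and H2-O3 are about equally far along. Where on each route does the saddle point sit? The transition state is central in both paths.

With both saddle points in view, come back to the energies. The barrier in electronic energy above the reactant at its lowest located minimum at ωB97M-V/def2-TZVP//B3LYP-D3(BJ)/def2-SVP in the gas phase of the methylene hydrogen path lies 1.5 kcal/mol below that of the methyl hydrogen path, and the methylene hydrogen path is favoured over the methyl hydrogen path, of the paths computed. What about the two product sides? The reaction energy in electronic energy between the separate, relaxed molecules of the two sides at ωB97M-V/def2-TZVP//B3LYP-D3(BJ)/def2-SVP in the gas phase on the methylene hydrogen path, 0.2 kcal/mol, is lower than that on the methyl hydrogen path, 2.0 kcal/mol. A second pair of barriers belongs to the same structures, and the barrier in electronic energy above the reactant at its lowest located minimum at B3LYP-D3(BJ)/def2-SVP in the gas phase on the methylene hydrogen path, 16.4 kcal/mol, is lower than that on the methyl hydrogen path, 18.4 kcal/mol.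

What sets the two saddle points apart? Look at the breaking bond to selenium on its own. C5-Se8 at the transition state of the methyl hydrogen path, 2.57 Å, is longer than that bond at the transition state of the methylene hydrogen path, 2.50 Å, and the share of its change in bond order that C5-Se8 has made at the transition state of the methylene hydrogen path, 42%, is smaller than that at the transition state of the methyl hydrogen path, 50%. Does the C5-Se8 distance at the transition state go along with the barrier in this pair?

In this pair the lower barrier in electronic energy above the reactant at its lowest located minimum at ωB97M-V/def2-TZVP//B3LYP-D3(BJ)/def2-SVP in the gas phase goes with the shorter C5-Se8 distance at the transition state.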